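`C=C/[CH:6]=[N+:4](/C)[CH2-:1].CC(C)[C:8]#[CH:2]`

One group differs, and that is all. C6 carries a vinyl group in one member and an acetyl group in the other. I write the vinyl reaction out: `C=C/[CH:6]=[N+:4](/C)[CH2-:1].CC(C)[C:8]#[CH:2]>>C=C[C@H:6]1[N:4](C)[CH2:1][CH:2]=[C:8]1C(C)C`. The acetyl partner is `C/[N+:4]([CH2-:1])=[CH:6]/[C:9](C)=[O:3]`, and the alkyne `C#CC(C)C` stays the same in both. In the acetyl member the group is C9, with O3 on it.

Now I read the drawing. C6-C8 forms. C1-C2 forms. The product holds a ring of five atoms: C6, N4, C1, C2 and C8. The triple bond C8-C2 ends up double, and the double bond N4-C6 ends up single. The varied group is no remote one, then. It sits directly on C6, an atom that gains a bond. I commit to that placement and move on.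

Two things are open. How high is the barrier in each member? And what differs at the reacting atoms on the way to the ring?

I take the energies now. For all of them, the setting, unless another is named: electronic energy, ωB97M-V/def2-TZVP//B3LYP-D3(BJ)/def2-SVP, the gas phase, with a barrier measured from the separated molecules. I start with the barriers. From the acetyl member to the vinyl member the barrier in electronic energy above the separated molecules at ωB97M-V/def2-TZVP//B3LYP-D3(BJ)/def2-SVP in the gas phase goes down by 5.4 kcal/mol, from 6.7 kcal/mol to 1.3 kcal/mol.

Next I hold the two transition states side by side. I read the atoms on this footing: the bond orders are of Wiberg's kind, in the IAO basis and the charges are IAO charges, at B3LYP-D3(BJ)/def2-SVP. The transition state is early in both members. Beyond that, the two members are about the same in the mean share of their change in bond order that the two forming bonds have made, the charge on C2 and the synchronicity, all at the transition state. I leave those and go to what differs.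

The group stands on C6. I look at that atom now. What charge does it carry? The charge on C6 at the transition state of the vinyl member, -0.14 e, is more positive than that at the transition state of the acetyl member, -0.21 e. C6-C8 has C8 at its other end, and there I find C8 with a charge of -0.06 e at the transition state of the vinyl member, next to C8 with a charge of -0.04 e at the transition state of the acetyl member.

Then C1-C2. What sits on C1? The charge on C1 at the transition state of the vinyl member, -0.26 e, is more negative than that at the transition state of the acetyl member, -0.19 e.

Where does the step end, once the ring is closed? The reaction energy in electronic energy between the separate, relaxed molecules of the two sides at ωB97M-V/def2-TZVP//B3LYP-D3(BJ)/def2-SVP in the gas phase for the acetyl member, -71.9 kcal/mol, is higher than that for the vinyl member, -82.4 kcal/mol.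

Does the charge on C1 go along with the barrier in this pair?

In this pair the lower barrier in electronic energy above the separated molecules at ωB97M-V/def2-TZVP//B3LYP-D3(BJ)/def2-SVP in the gas phase goes with the more negative charge on C1 at the transition state.

One more look, at the geometry's own level. The barrier in electronic energy above the separated molecules at B3LYP-D3(BJ)/def2-SVP in the gas phase for the vinyl member, -1.5 kcal/mol, is lower than that for the acetyl member, 3.0 kcal/mol.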